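`C[S@:5]([CH2:8][C:2](C=O)=[CH2:6])=[O:9]>>C[S:5][O:9][CH2:6][C:2](C=O)=[CH2:8]`

`C[S@@:5]([CH2:8][C:2](OC(F)(F)F)=[CH2:6])=[O:9]>>C[S:5][O:9][CH2:6][C:2](OC(F)(F)F)=[CH2:8]`

The pair shown is made of two reactions of a single class: each time, from left to right as drawn, a [2,3]-sigmatropic rearrangement of an allylic sulfoxide or selenoxide (the Mislow-Evans type).

The single change between the two structures is the group on C2: a formyl group in the formyl member, a trifluoromethoxy group in the trifluoromethoxy member. The left-hand side of each reaction is an allylic sulfoxide: S5 bears a methyl group and a double bond to O9 and is linked through C8 to C2, with C6 as the terminal methylene carbon. The right-hand side is an open chain running from the methyl group through S5, O9 and C6 to C2, with C8 as the terminal methylene carbon. The bond changes are the same in both reactions. C6-O9 forms, and C8-S5 breaks. C2-C8 rises to a double bond. C6-C2 drops to a single bond. S5-O9 drops to a single bond. The varied group is attached to C2 on both sides, the formyl group through its carbon and the trifluoromethoxy group through its oxygen. C2 is itself an atom whose bonds change, and it is next to C6 and C8, the carbon ends of the new bond and of the lost one.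

Which member has the lower, that is the more negative, reaction energy is said only for differences above 1.0 kcal/mol; neither the kind of energy nor the medium changes: each number is an electronic reaction energy in the gas phase; at neither level is a structure relaxed again: reactants and products stand as optimised at B3LYP-D3(BJ)/def2-SVP; either member's reaction energy is a difference between the reactant and the product, each at its lowest located minimum: right-hand side less left-hand side.

Taken at M06-2X/def2-TZVP, the reaction energy is 1.6 kcal/mol in the formyl member's case and 0.8 kcal/mol in the trifluoromethoxy member's; with a difference of 0.8 kcal/mol no lower member is named.

At ωB97M-V/def2-TZVP, 3.5 kcal/mol is computed as the reaction energy of the formyl member, 2.3 kcal/mol as that of the trifluoromethoxy member; the trifluoromethoxy member's reaction energy is the lower of the two, by 1.2 kcal/mol.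

Subtracting the formyl member's reaction energy from the trifluoromethoxy member's gives the energy of a formal exchange: the trifluoromethoxy member's reaction forwards, the formyl member's backwards.

From M06-2X/def2-TZVP to ωB97M-V/def2-TZVP, +1.9 kcal/mol is the shift of the formyl member's reaction energy and +1.5 kcal/mol that of the trifluoromethoxy member's; the difference between the two changes by 0.4 kcal/mol, from -0.8 kcal/mol to -1.2 kcal/mol.

For 155 counted pairs from 130 reactions of the class, a pair's difference changes by a median of 0.3 kcal/mol, against 1.7 kcal/mol for a reaction energy alone, both as sizes; in eight pairs out of ten the change is 0.5 kcal/mol or less; ranking is possible at M06-2X/def2-TZVP for 96 pairs: at ωB97M-V/def2-TZVP the ranking comes out the same in 83, opposite in none, too close to call in 13; this pair is one of the pairs counted for the class.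

On a further pair from this class, estimate the difference at ωB97M-V/def2-TZVP by the one at M06-2X/def2-TZVP; eight times out of ten the two lie within 0.5 kcal/mol; the lower member stays the lower in 83 of 96 pairs that can be ranked; a difference changes by 0.3 kcal/mol in the median, a reaction energy on its own shifts by 1.7 kcal/mol: at least twice as much; the accuracy of either level is not what these counts test.

This pair's own difference changes by 0.4 kcal/mol between the two settings, within the rule's 0.5 kcal/mol; and a ranking is possible at ωB97M-V/def2-TZVP (the trifluoromethoxy member lower) but not at M06-2X/def2-TZVP.

How often such an estimate holds was counted on some computed cases of the class; for further cases it may hold less often.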